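`CCC(=O)[N-:6][N+:3](C)=[CH2:5].FC(F)[C:2]#[CH:8]`

Bonds to make: C5-C2 and N6-C8, in `CCC(=O)[N-:6][N+:3](C)=[CH2:5].FC(F)[C:2]#[CH:8]>>CCC(=O)[N:6]1[N:3](C)[CH2:5][C:2](C(F)F)=[CH:8]1`. Neither side of the drawing loses a bond outright; instead C5-N3, a double bond on the left, drops to a single bond, and C2-C8 goes from a triple bond to a double bond. In the first reactant, N6 carries the negative formal charge and the propanoyl group, N3 carries the positive formal charge and a methyl group, and C5 is the methylene end. In the alkyne, C2 bears the difluoromethyl group and C8 bears the hydrogen. The two new bonds close a five-membered ring of N6, N3, C5, C2 and C8.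

The step drawn here, read from left to right, is a 1,3-dipolar cycloaddition of an azomethine imine to an alkyne.

The saddle point and the minima on both sides were optimised at B3LYP-D3(BJ)/def2-SVP. The other two levels, PBE0-D3(BJ)/def2-TZVP and ωB97X-D/def2-TZVP, are single points on those structures. Open questions for me: how high is the saddle point at each level, and how far apart do the levels put it? And what does the reaction energy read at each of them?

The setting, unless another is named: electronic energy, B3LYP-D3(BJ)/def2-SVP, the gas phase, with a barrier measured from the separated molecules.

Shifts go down in my notes ahead of the barriers, starting from the geometry's own level. Taking the first single-point level, in electronic energy in the gas phase, the change from B3LYP-D3(BJ)/def2-SVP to PBE0-D3(BJ)/def2-TZVP//B3LYP-D3(BJ)/def2-SVP raises the barrier, counted from the separated molecules, by 2.0 kcal/mol. For the second single-point level, in electronic energy in the gas phase, the change from B3LYP-D3(BJ)/def2-SVP to ωB97X-D/def2-TZVP//B3LYP-D3(BJ)/def2-SVP raises the barrier, counted from the separated molecules, by 5.8 kcal/mol.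

The saddle point itself comes next: level after level on the same structures (the saddle point and the minima on both sides, from B3LYP-D3(BJ)/def2-SVP), the barrier in electronic energy above the separated molecules in the gas phase reads 4.2 kcal/mol at B3LYP-D3(BJ)/def2-SVP, 6.2 kcal/mol at PBE0-D3(BJ)/def2-TZVP and 10.0 kcal/mol at ωB97X-D/def2-TZVP.

Now the product side, the ring `CCC(=O)N1C=C(C(F)F)CN1C` set against `C=[N+](C)[N-]C(=O)CC` and `C#CC(F)F`. The step carries a reaction energy of -71.6 kcal/mol at B3LYP-D3(BJ)/def2-SVP in the gas phase, in electronic energy, between the separate, relaxed molecules of the two sides. The first single-point level gives a reaction energy of -74.0 kcal/mol at PBE0-D3(BJ)/def2-TZVP//B3LYP-D3(BJ)/def2-SVP in the gas phase, in electronic energy, between the separate, relaxed molecules of the two sides. The second gives a reaction energy of -70.6 kcal/mol at ωB97X-D/def2-TZVP//B3LYP-D3(BJ)/def2-SVP in the gas phase, in electronic energy, between the separate, relaxed molecules of the two sides.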